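Begin with the ring of atoms in which the bonds change: the step is `C/[C:3](C[CH:6]=[C:2]=O)=[CH:9]\N>>C[C@@:3]12C[C@@H:6]1[C:2](=O)[C@H:9]2N`, and at its saddle point the reacting atoms C3, C6, C2 and C9 form a ring of four atoms. The steps of one class all share one pattern of changing bonds between the same elements; in this step two carbon-carbon bonds form and two carbon-carbon double bonds become single bonds; the members are steps that start from one molecule, taken from a public data set and computed anew. Of a structure only the changing bonds, and which of them have an atom in common, decide on membership; 9 non-hydrogen atoms is the largest member's size.

What is the starting molecule? It is one open chain, with a ketene at one end and an alkene at the other. C2 carries the oxygen by a double bond and is doubly bonded to C6. C6 bears one hydrogen and is joined to a methylene carbon, and that methylene carbon links it to C3. C3 carries a methyl group and is doubly bonded to C9, and C9 bears an amino group and one hydrogen.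

Which bonds change? C3-C6 forms, and C9-C2 forms. C3-C9 drops to a single bond, and C6-C2 drops to a single bond.

What do you get? You get a bicyclic ketone, in which a four-membered ketone ring shares the new C3-C6 bond with a three-membered ring that holds the methylene carbon. C2 is now a ketone carbon bonded to C6 and C9, C9 bears the amino group, and C3 bears the methyl group.

In this class one molecule passes through the saddle point; its barriers here are measured from the minimum at the reactant end of the path, at B3LYP-D3(BJ)/def2-SVP, gas phase, on that level's own geometries and harmonic frequencies. A barrier with zero-point energy is the electronic barrier plus the change in the energy that vibrations retain at absolute zero. This step's barrier is 26.4 kcal/mol in electronic energy and 26.5 kcal/mol with zero-point energy: a correction of +0.1 kcal/mol. Counted over 45 of the class's steps, the correction has a median of -1.7 kcal/mol; the middle four fifths reach from -2.5 kcal/mol to -0.2 kcal/mol; the step told here lies over that range. For a further step of the class: its electronic barrier less 1.7 kcal/mol, margin 1.5 kcal/mol: enough in at least four of five counted steps. 26.4 kcal/mol less 1.7 kcal/mol leaves 24.7 kcal/mol; computed: 26.5 kcal/mol; the gap, 1.8 kcal/mol, lies outside the margin.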